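`Br[C:9]#[N+:5][O-:7].C[C:6](C)=[CH:1]C=O`

I start with what is drawn. The nitrile oxide `[O-:7][N+:5]#[C:9]Br` carries bromine on C9, and C9 is joined to N5, which is joined to O7. The alkene has two methyl groups on C6. Its other end, C1, carries one hydrogen and the group that varies: formyl in `C[C:6](C)=[CH:1]C=O`, chloro in `C[C:6](C)=[CH:1]Cl`. The bond C9-C6 forms, the bond O7-C1 forms, C9-N5 drops to a double bond, and C6-C1 drops to a single bond. The product is drawn as a ring of five atoms. The varied group therefore sits directly on an atom that gains a bond.

I ask what one would expect from the structures alone. The forecaster reasoned that bromine on C9 would make the dipole electrophilic. The forecaster argued that the barrier should track how readily the alkene gives up electron density. In the chloro member the two methyl groups should keep their donor character, and chlorine should withdraw only inductively. The forecaster expected C9 to meet an electron-rich C6 there. In the formyl member the aldehyde would pull density out of the double bond and leave C6 depleted. The forecaster reasoned that C9 would then attack that depleted carbon, and it thought the preferences of the partners would oppose each other. The alkene would also lose its conjugation with the carbonyl. The forecaster expected the chloro member to have the clearly lower barrier, and it guessed a definite gap between the two.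

What follows is electronic energy at ωB97M-V/def2-TZVP on geometries from B3LYP-D3(BJ)/def2-SVP in the gas phase wherever nothing else is named, with each barrier counted from the separated molecules. Concerning the order of the two members, the blind forecast that the chloro member would have the lower barrier does not hold: the barrier in electronic energy above the separated molecules at ωB97M-V/def2-TZVP//B3LYP-D3(BJ)/def2-SVP in the gas phase for the chloro member, 14.2 kcal/mol, is higher than that for the formyl member, 11.5 kcal/mol. The blind forecast of 3.0 kcal/mol for the gap by which the chloro member would lie below the other, both barriers taken in electronic energy above the separated molecules at ωB97M-V/def2-TZVP//B3LYP-D3(BJ)/def2-SVP in the gas phase, came out 5.7 kcal/mol too large.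

Going from formyl to chloro on C1, the barrier in electronic energy above the separated molecules at ωB97M-V/def2-TZVP//B3LYP-D3(BJ)/def2-SVP in the gas phase of the chloro member lies 2.7 kcal/mol above that of the formyl member.

Now I look at each transition state. The varied group stands on C1. The bond to ask about is O7-C1, and then C9-C6. By bond order is meant the Wiberg bond order in the IAO basis, at B3LYP-D3(BJ)/def2-SVP. The two members are about the same in the mean share of their change in bond order that the two forming bonds have made, the share of its change in bond order that C9-C6 has made, the share of its change in bond order that O7-C1 has made and the synchronicity, all at the transition state. As for the place of the saddle point on the path, the transition state is early in both members.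

Next I go to where the step ends, with the ring closed. The reaction energy in electronic energy between the separate, relaxed molecules of the two sides at ωB97M-V/def2-TZVP//B3LYP-D3(BJ)/def2-SVP in the gas phase for the chloro member, -58.0 kcal/mol, is lower than that for the formyl member, -53.5 kcal/mol.

One pair of barriers remains for me to set down, taken on the geometries' own footing. The barrier in electronic energy above the separated molecules at B3LYP-D3(BJ)/def2-SVP in the gas phase for the chloro member, 8.7 kcal/mol, is higher than that for the formyl member, 6.2 kcal/mol.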